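`C[C:3]1=[CH:2][C:5](=O)[C@@H:8]1c1ccco1`

Bonds to make and break, by label: C5-C8, C5-C2, C3-C8 and C2-C3, all in `C[C:3]1=[CH:2][C:5](=O)[C@@H:8]1c1ccco1>>C/[C:3]([CH:2]=[C:5]=O)=[CH:8]/c1ccco1`. The step drawn here, read from left to right, is an electrocyclic ring opening of a cyclobutenone to a vinylketene.

The ring in the reactant has four atoms, all of them carbon. Going round it: C2 carries one hydrogen and is double-bonded to C3, and C3 carries the methyl group. C5 is the carbonyl carbon, with its oxygen outside the ring. C8 links C5 and C3. C8 is the one saturated ring atom: it bears a hydrogen and a furan ring, joined through the furan carbon next to the furan oxygen, and it is the stereocentre of the drawing.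

C5-C8 breaks, and that opens the ring. No new connection between atoms appears; the other three bonds join the same atom pairs on both sides and differ in order. C2-C3 drops to a single bond. C5-C2 rises to a double bond. C3-C8 rises to a double bond.

The product is an open chain with two new features. One is the ketene unit: C5 now bears its oxygen and a double bond to C2. The other is the alkene at the far end: C8 now bears its hydrogen and the furan ring and is double-bonded to C3, with the furan ring drawn trans to the methyl group across that bond. The furan ring and the methyl group carry no bond change as drawn.

The geometries come from B3LYP-D3(BJ)/def2-SVP; the barriers, electronic energies in the gas phase, count from the minimum at the reactant end of the path. From M06-2X/def2-TZVP to ωB97M-V/def2-TZVP this step's barrier goes from 28.4 kcal/mol to 29.6 kcal/mol: by +1.2 kcal/mol. Among the 91 steps of its class computed alike the median move is +0.9 kcal/mol; between +0.6 kcal/mol and +1.5 kcal/mol lie eight of ten: this step lies inside that span. What to allow for on a next step of this class computed alike: 0.6 kcal/mol around the barrier at M06-2X/def2-TZVP with the class's median added, as in eight of ten or more of these steps. For this step the sum is 29.3 kcal/mol and the barrier at ωB97M-V/def2-TZVP 29.6 kcal/mol: 0.3 kcal/mol apart, within the allowance.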